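`F[B:8](F)[CH2:4]/[CH:5]=[CH:2]/c1ccncc1`

Boron, B8, carries two fluorine atoms and sits on C4, a methylene carbon. C4 is joined to C5, and C5 is double-bonded to C2, which carries a pyridine ring. The reaction as drawn is `F[B:8](F)[CH2:4]/[CH:5]=[CH:2]/c1ccncc1>>F[B:8](F)[C@@H:2](c1ccncc1)[CH:5]=[CH2:4]`. As drawn, from left to right, this step is a 1,3-borotropic shift of an allylboron compound.

In the drawing, B8-C2 forms and B8-C4 breaks, while C5-C2 drops to a single bond and C4-C5 rises to a double bond. In the reactant the double bond stands right beside the ring. In the product C2 holds boron, the ring and a vinyl group, and C4 is the terminal carbon of that vinyl group.

From these structures the forecaster reasoned that the two fluorines would feed electron density into the empty orbital on boron. It reasoned that this would weaken the hold of B8 on the incoming C2. The forecaster expected the reactant to give up its conjugation with the ring on the way to the product. It concluded that the product should lie noticeably above the reactant. From that the forecaster inferred a late transition state with the new bond to C2 far along. The forecaster expected B8-C4 to stretch well before B8-C2 tightened. It expected one concerted stage through a single transition state with no intermediate. The forecaster expected both effects to raise the barrier above that of a simple allylborane shift.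

Now for the calculation, and the atoms to watch are B8, C2 and C4. Unless something else is named, an energy here is an electronic energy at B3LYP-D3(BJ)/def2-SVP in the gas phase and a barrier is counted from the minimum at the reactant end of the path. By bond order is meant the Wiberg bond order in the IAO basis. Take B8 with its two carbons. 24% of the way along the stretch of the path in which the bonds change, the electronic energy at B3LYP-D3(BJ)/def2-SVP in the gas phase lies 18.1 kcal/mol above the minimum at the reactant end of the path; B8-C2 measures 2.30 Å (bond order 0.15), B8-C4 measures 1.59 Å (0.89).

Where does the transition state lie? The transition state is reached at 57% of the stretch of the path in which the bonds change. Turning to its position, the blind forecast that the transition state would be late does not hold: the two forming and breaking bonds have made 53% of their change in bond order at the transition state, on average: by that measure (under 40% early, over 60% late) it is central; where it lies on the way, in per cent of the stretch, is another measure.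

How high is it? The calculation gives a barrier of 31.3 kcal/mol at ωB97M-V/def2-TZVP//B3LYP-D3(BJ)/def2-SVP in the gas phase, in electronic energy, above the minimum at the reactant end of the path. Beside it stands a barrier of 32.5 kcal/mol at B3LYP-D3(BJ)/def2-SVP in the gas phase, in electronic energy, above the minimum at the reactant end of the path. The blind forecast of 27.0 kcal/mol for the barrier in electronic energy above the minimum at the reactant end of the path at B3LYP-D3(BJ)/def2-SVP in the gas phase was 5.5 kcal/mol too low.

Do B8-C2 and B8-C4 move together or one after the other? B8-C2 reaches half of its change at 54% of the stretch of the path in which the bonds change, and B8-C4 reaches half of its change at 57% of that stretch. On the sequence of the two bonds, the blind forecast that B8-C4 would change before B8-C2 along the path stays open: the calculation does not settle it.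

And the shape of the path as a whole? The forecast that the path would run in one stage holds: the path runs in one stage.

Beyond the top, look again at B8 with C2 and C4. 75% of the way along the stretch of the path in which the bonds change, the electronic energy at B3LYP-D3(BJ)/def2-SVP in the gas phase lies 25.9 kcal/mol above the minimum at the reactant end of the path; B8-C2 measures 1.64 Å (bond order 0.76), B8-C4 measures 2.14 Å (0.25). The point at 75% of that stretch is not the path's end: its energy stands 19.3 kcal/mol above the minimum at the product end of the path. Overall the step has a reaction energy of 6.6 kcal/mol at B3LYP-D3(BJ)/def2-SVP in the gas phase, in electronic energy, between the minima at the two ends of the path.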